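Read the drawing first, and trust nothing else yet: `CO/[CH:3]=[CH:2]/COC/[CH:4]=[CH:5]/[C:8](F)=[CH2:1]>>CO[C@H:3]1[CH2:1][C:8](F)=[CH:5][C@H:4]2COC[C@@H:2]21`. Which groups sit on the reacting atoms? C3 carries a methoxy group and is double-bonded to C2. C2 bears a chain of carbon, oxygen and carbon that ends on C4. C4 is double-bonded to C5, and C5 is joined to C8, which carries the fluorine. C8 is double-bonded to the methylene end C1. As drawn, from left to right, this step is an intramolecular Diels-Alder reaction. C1-C3 and C4-C2 are the two new bonds. The drawn product has a six-membered ring of carbon fused to a five-membered ring that holds the oxygen.

What could be foretold from this alone? The forecaster reasoned that the methoxy-bearing double bond and the fluorinated diene would make a mismatched pair. The forecaster concluded that no strong charge transfer would lower the barrier. The forecaster thought the five-membered tether would add some cost too. The forecaster argued that the methoxy group would stabilise positive character on C3. C1-C3 should therefore lag, while the tethered pair C4 and C2 should bond ahead of it. The forecaster expected a transition state roughly midway along the path, with both new bonds partly formed. The forecaster expected a single stage, with one transition state and no intermediate.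

Now the calculation, tested claim by claim. What follows is electronic energy at B3LYP-D3(BJ)/def2-SVP in the gas phase, with each barrier counted from the minimum at the reactant end of the path, wherever nothing else is named. By bond order is meant the Wiberg bond order in the IAO basis.

How far apart do C1 and C3, and C4 and C2, stand partway up the climb? The point at 25% of the stretch of the path in which the bonds change has an electronic energy at B3LYP-D3(BJ)/def2-SVP in the gas phase of 22.1 kcal/mol above the minimum at the reactant end of the path, with 2.57 Å for C1-C3 (bond order 0.14), 2.27 Å for C4-C2 (0.20).

Where does the transition state lie? The transition state is reached at 43% of the stretch of the path in which the bonds change. The blind forecast that the transition state would be central does not hold: at the transition state the two forming bonds stand, on average, at 38% of their change in bond order; under 40% counts as early and over 60% as late, so it is early; the per cent of the stretch measures something else, the place on the way.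

How high is that saddle point? The calculation gives a 30.8 kcal/mol barrier above the minimum at the reactant end of the path, in electronic energy at ωB97M-V/def2-TZVP//B3LYP-D3(BJ)/def2-SVP in the gas phase, beside a 25.7 kcal/mol barrier above the minimum at the reactant end of the path, in electronic energy at B3LYP-D3(BJ)/def2-SVP in the gas phase. The blind forecast of 24.0 kcal/mol for the barrier in electronic energy above the minimum at the reactant end of the path at B3LYP-D3(BJ)/def2-SVP in the gas phase came out 1.7 kcal/mol too low, which counts as a hit.

Do C1-C3 and C4-C2 change together, or one after the other? C1-C3 is half changed at 54% of the stretch of the path in which the bonds change, and C4-C2 is half changed at 47% of that stretch. The blind forecast that C4-C2 would change before C1-C3 along the path has the numbers leaning in its favour: they put C4-C2 ahead, though not by enough on every measure for a firm call.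

What do C1-C3 and C4-C2 show further along? The point at 50% of the stretch of the path in which the bonds change has an electronic energy at B3LYP-D3(BJ)/def2-SVP in the gas phase of 24.8 kcal/mol above the minimum at the reactant end of the path, with 2.31 Å for C1-C3 (bond order 0.42), 2.02 Å for C4-C2 (0.53).

From the point at 50% of that stretch the energy has 55.3 kcal/mol yet to fall to the minimum at the product end of the path. Next comes a -30.5 kcal/mol reaction energy between the minima at the two ends of the path, in electronic energy at B3LYP-D3(BJ)/def2-SVP in the gas phase.

And how many stages does the path have? The blind forecast that the path would run in one stage holds: the path has a single stage.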